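In `CC(C)/[CH:2]=[S+:5]/[O-:4].Clc1ccc([C:3]#[CH:7])cc1>>CC(C)[C@H:2]1[S:5][O:4][C:3](c2ccc(Cl)cc2)=[CH:7]1`, an isopropyl group sits on C2 and a para-chlorophenyl group sits on C3, and each of these two carbons is a reacting atom. The chlorine stands para to the alkyne on the benzene ring, and neither that ring nor the chlorine is among the reacting atoms. In `CC(C)/[CH:2]=[S+:5]/[O-:4]`, C2 also carries one hydrogen and is doubly bonded to S5, and S5 carries O4. The drawing puts a formal positive charge on S5 and a formal negative charge on O4. The three atoms C2, S5 and O4 thus form a chain with carbon at one end and oxygen at the other. In `[CH:7]#[C:3]c1ccc(Cl)cc1`, C3 is triply bonded to C7, and C7 is the terminal carbon, carrying one hydrogen. The product `CC(C)[C@@H:2]1[CH:7]=[C:3](c2ccc(Cl)cc2)[O:4][S:5]1` tells which ends meet. C2 is bonded to C7 and O4 is bonded to C3, so the carbon end of the chain meets the hydrogen-bearing end of the alkyne, and the oxygen end meets the aryl-bearing end. Read round the product, the atoms run C2, S5, O4, C3, C7 and back to C2, a ring of five atoms. The isopropyl group stays on C2, which carries four different groups in the product and is drawn with a defined configuration. The chlorophenyl group stays on C3. Neither formal charge remains, and S5 has two single bonds, one to C2 and one to O4. At the saddle point the reacting atoms form a ring of five atoms. The question now is how high that saddle point stands.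

Energies are electronic, at B3LYP-D3(BJ)/def2-SVP; the barrier is counted from the complex of the two partners; each number in a solvent rests on single points at the gas-phase geometries and is set against the gas phase; 0.5 kcal/mol or less counts as about the same. The calculation finds a barrier of 17.9 kcal/mol in the gas phase. In the conductor-like model acetonitrile raises the barrier by 0.7 kcal/mol and toluene raises it by 0.4 kcal/mol: the second counts as about the same as in the gas phase. In SMD acetonitrile lowers the barrier by 0.1 kcal/mol and toluene lowers it by 0.3 kcal/mol: both count as about the same as in the gas phase. For acetonitrile SMD leaves the barrier 0.8 kcal/mol below the conductor-like model's, the larger of the two gaps between the models. Charges are IAO charges. The labelled atoms are C2, S5 and O4 of the three-atom chain and C3 and C7 of the alkyne; at them C2-C7 and O4-C3 form, C2-S5 drops to a single bond and C7-C3 drops to a double bond. The labelled atoms bear 0.32 e less charge, whatever its sign, at the transition state than at the reactant end of the path. Take 100 steps computed alike whose labelled atoms bear over 0.10 e less charge, signs aside, at the transition state: acetonitrile in the conductor-like model lowers the barrier in 31 of them, leaves it about the same in 35 and raises it in 34; this step is among the 34 with the higher barrier; in SMD acetonitrile leaves this step's barrier about the same. B3LYP-D3(BJ)/def2-SVP puts this step's gas-phase barrier too low: on the same geometries ωB97M-V/def2-TZVP gives 26.3 kcal/mol.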